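At the reactant end of the path two separate molecules lie side by side. One is `CC[CH:2]=[N+:5]=[N-:4]`, in which C2 carries an ethyl group and a hydrogen and is drawn with a double bond to N5, while N5 is drawn with a double bond to the terminal N4; N5 bears the formal positive charge and N4 the formal negative one. The other is `C[C:9]1=[CH:8]C1`, a three-membered carbon ring whose double bond joins C9, the carbon with the methyl group, to C8, the carbon with a hydrogen.

The product `CC[C@H:2]1[N:5]=[N:4][C@H:8]2C[C@@:9]12C` shows what has to happen. C2-C9 forms and N4-C8 forms, so a new five-membered ring is closed, built from C2, N5, N4, C8 and C9 and sharing the edge between C8 and C9 with the three-membered ring. In the drawn structures C2-N5 drops to a single bond and C9-C8 drops to a single bond. The formal charges on the two nitrogen atoms are gone in the product. At the transition state the reacting atoms form a ring of five atoms.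

Several things remain open from the drawings alone. How high is the barrier? Where on the path does the transition state lie? Do the bond changes come in one stage or in several? And how far have C2-C9 and N4-C8 each come at given points of the path?

Two conventions are needed for what comes next. Throughout, energies are given in electronic energy at B3LYP-D3(BJ)/def2-SVP in the gas phase, unless something else is named, and a barrier is counted from the complex of the two partners. As for the electronic descriptors, the bond orders are of Wiberg's kind, in the IAO basis and the charges are IAO charges.

The place to look is the pair of contacts between the two molecules, from C2 to C9 and from N4 to C8. In the calculation, 2% into the stretch of the path in which the bonds change, the electronic energy at B3LYP-D3(BJ)/def2-SVP in the gas phase stands at 5.6 kcal/mol above the complex of the two partners; C2-C9 is 2.65 Å long (bond order 0.06), N4-C8 is 2.67 Å long (0.06).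

The next matter is the top of the profile. According to the computed path, the transition state lies at 28% of the stretch of the path in which the bonds change, and judged by how far the bond changes have come, the transition state is early. On the shape of the path, along the path the bonds change in one stage.

Beyond the saddle point the same two contacts are again what to watch, now on the product side of the summit. There, 50% into the stretch of the path in which the bonds change, the electronic energy at B3LYP-D3(BJ)/def2-SVP in the gas phase stands at 2.7 kcal/mol above the complex of the two partners; C2-C9 is 2.03 Å long (bond order 0.60), N4-C8 is 2.20 Å long (0.50).

The progress of each new bond can also be located on its own. For the carbon-carbon contact, C2-C9 reaches half of its change at 43% of the stretch of the path in which the bonds change. For the nitrogen-carbon contact, N4-C8 reaches half of its change at 51% of that stretch.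

What is left is the height of the summit itself. The geometry's own level yields a 10.9 kcal/mol barrier in electronic energy above the complex of the two partners at B3LYP-D3(BJ)/def2-SVP in the gas phase. A single-point evaluation on the same structures returns a 13.1 kcal/mol barrier in electronic energy above the complex of the two partners at ωB97M-V/def2-TZVP//B3LYP-D3(BJ)/def2-SVP in the gas phase.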